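Trust nothing that the drawing has not earned, and read the drawing first. `C[C@H:2]1[C:7](=O)[CH:3]=[C:4]1C(F)(F)F>>C/[CH:2]=[C:4](\C(F)(F)F)[CH:3]=[C:7]=O` The reactant holds a four-membered ring with a ketone in it. C2 is the ring carbon with the methyl group and a hydrogen, and it is a stereocentre as drawn. C7 next to it is the carbonyl carbon. C3 carries a hydrogen and is double-bonded to C4. C4 carries the trifluoromethyl group and is bonded to C2. So C2 has C7 and C4 as its ring neighbours, and the methyl group sits on one of the two carbons of the bond that has to break.

The step drawn here, read from left to right, is an electrocyclic ring opening of a cyclobutenone to a vinylketene.

The two structures fix the bookkeeping. C7-C2 breaks. C7-C3 rises to a double bond, C4-C2 rises to a double bond, and C3-C4 drops to a single bond. In the drawn product, C7 stands between C3 and the oxygen, C2 keeps the methyl group and C4 keeps the trifluoromethyl group.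

None of that says what the path costs or how the bonds move along it. Terms come before figures. The level is B3LYP-D3(BJ)/def2-SVP in the gas phase, the energies are given in electronic energy and a barrier is counted from the minimum at the reactant end of the path, unless something else is named. By bond order is meant the Wiberg bond order in the IAO basis. Along the path the bonds change in one stage.

The bond to watch is C7-C2, the one the drawing breaks. How long is it on the way up, and what bond order does it keep? 23% into the stretch of the path in which the bonds change, the electronic energy at B3LYP-D3(BJ)/def2-SVP in the gas phase stands at 16.4 kcal/mol above the minimum at the reactant end of the path; C7-C2 is 1.81 Å long (bond order 0.76). Where along the stretch does C7-C2 reach the midpoint of its change? C7-C2 has made half of its change by 50% of the stretch of the path in which the bonds change. And where does the transition state lie? Judged by how far the bond change has come at the transition state, 55% (under 40% early, over 60% late), the transition state is central; the per cent of the stretch says where it lies on the way, which is another measure. What is left of C7-C2 just beyond the middle of the stretch? 53% into the stretch of the path in which the bonds change, the electronic energy at B3LYP-D3(BJ)/def2-SVP in the gas phase stands at 24.8 kcal/mol above the minimum at the reactant end of the path; C7-C2 is 2.09 Å long (bond order 0.44).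

The point at 53% of that stretch is not the path's end: its energy stands 28.6 kcal/mol above the minimum at the product end of the path. The step carries a -3.8 kcal/mol reaction energy between the minima at the two ends of the path, in electronic energy at B3LYP-D3(BJ)/def2-SVP in the gas phase.

How high is the barrier that the step has to pass? The path itself has a 24.8 kcal/mol barrier above the minimum at the reactant end of the path, in electronic energy at B3LYP-D3(BJ)/def2-SVP in the gas phase. Recomputed on the same geometries, the step has a 28.2 kcal/mol barrier above the minimum at the reactant end of the path, in electronic energy at ωB97M-V/def2-TZVP//B3LYP-D3(BJ)/def2-SVP in the gas phase.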